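`O=[C:2]=[CH2:7].C[Si](C)(C)[C:9](C)=[C:1]=O>>C[Si](C)(C)[C:9]1(C)[C:2](=O)[CH2:7][C:1]1=O` and `O=[C:2]=[CH2:7].C[C:9](F)=[C:1]=O>>C[C:9]1(F)[C:2](=O)[CH2:7][C:1]1=O`.

The pair shown is made of two reactions of a single class: from left to right as drawn, a [2+2] cycloaddition of two ketenes to a cyclobutane-1,3-dione each time.

On the right-hand side, the trimethylsilyl member and the fluoro member both have a four-membered ring carrying two ketone groups. On the left-hand side, both have the same plain ketene, with C2 as its carbonyl carbon and C7 as its methylene end. Its partner in each reaction is a second ketene, with C1 as the carbonyl carbon and C9 as the substituted end, and C9 carries a methyl group and one further group. On the right-hand side the two ketenes have become one molecule, whose ring runs from C9 to C2, on to C7, on to C1 and back to C9. The right-hand side has two new bonds that the left-hand side lacks: C7-C1 is a new bond, and C2-C9 is a new bond. Gone are the two carbon-carbon double bonds of the ketenes: C7-C2 drops to a single bond, and C9-C1 drops to a single bond. The one group that changes is the further group on C9: a trimethylsilyl group in the trimethylsilyl member, a fluorine atom in the fluoro member. It sits directly on C9, an atom whose bonds change, on both sides: at the substituted end of the ketene on the left, and on the ring carbon next to both C1 and C2 on the right.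

Only the medium changes; the reaction energies stay electronic and at B3LYP-D3(BJ)/def2-SVP; lower means further towards the negative; at 1.0 kcal/mol or less apart, two reaction energies are too close to call; structures are not part of the comparison: reactants and products are the gas-phase ones in both media; either member's reaction energy is a difference between the separate, relaxed molecules of the two sides: right-hand side less left-hand side.

The trimethylsilyl member has a reaction energy of -26.6 kcal/mol in the gas phase, the fluoro member one of -34.6 kcal/mol: the fluoro member is lower in reaction energy by 8.0 kcal/mol.

The trimethylsilyl member's reaction energy in a conductor-like polarizable continuum model of toluene amounts to -27.9 kcal/mol, the fluoro member's to -36.1 kcal/mol; the two differ by 8.2 kcal/mol, with the fluoro member the lower.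

The difference, the fluoro member's reaction energy less the trimethylsilyl member's, is what a formal exchange would cost or give: the fluoro member's reaction forwards together with the trimethylsilyl member's backwards.

As the medium changes, the trimethylsilyl member's reaction energy shifts by -1.3 kcal/mol, the fluoro member's by -1.5 kcal/mol; with its sign, the difference is -8.0 kcal/mol before and -8.2 kcal/mol after the change, 0.2 kcal/mol apart.

For this class the count runs over 31 pairs, which draw on 32 reactions: the median shift of a reaction energy is 1.3 kcal/mol in size, the median change of a difference 0.1 kcal/mol; eight in ten differences change by 0.2 kcal/mol or less; for the 25 pairs that can be ranked in the gas phase, the ranking in the conductor-like model of toluene is the same in 24, reversed in none and too close to call in 1; this pair is part of that count.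

If a further pair from the class is to be judged, the difference in the gas phase serves as the estimate in the conductor-like model of toluene, to within 0.2 kcal/mol eight times out of ten; the ranking is kept in 24 of 25 ranked pairs; the 0.1 kcal/mol of a difference compares with 1.3 kcal/mol for a reaction energy on its own: at least double; what is measured is the change of medium, not the error of the continuum model.

This pair: a change of 0.2 kcal/mol in the difference, within the 0.2 kcal/mol that covers eight pairs in ten; the fluoro member stays the lower member, in the gas phase and in the conductor-like model of toluene.

How often such an estimate holds was counted on some computed cases of the class; for further cases it may hold less often.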